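Question: which bonds change in `CN(C)[c:2]1nc[cH:4][n:1][n:9]1.c1cncc([C:8]#[CH:6])c1>>CN(C)[c:2]1nc[cH:4][cH:6][c:8]1-c1cccnc1.[N:1]#[N:9]`, and what is the barrier of this step?

Answer: C2-C8 and C4-C6 have to be made, and C2-N9 and N1-C4 have to be broken. The step drawn here, read from left to right, is a Diels-Alder reaction of a triazine or pyridazine with an alkyne in which dinitrogen leaves in the same kinetic step. From the saddle point the path followed at this level leads down to the aromatic ring and dinitrogen and passes the bicyclic adduct's geometry without stopping at a minimum.

The triazine `CN(C)[c:2]1nc[cH:4][n:1][n:9]1` is a six-membered ring of three carbons and three nitrogens, running C2, an unlabelled nitrogen, an unlabelled carbon bearing hydrogen, C4, N1 and N9. C2 bears the dimethylamino group and is bonded to N9. C4 bears hydrogen and is bonded to N1. N1 and N9 are neighbours, and C2 and C4 stand opposite each other across the ring. The alkyne `[CH:6]#[C:8]c1cccnc1` has a triple bond between C8 and C6. C6 is its terminal carbon and bears hydrogen, while C8 bears a pyridine ring, attached through the carbon meta to that ring's nitrogen. As drawn, C8 bonds to C2 and C6 bonds to C4. New in the product `CN(C)[c:2]1nc[cH:4][cH:6][c:8]1-c1cccnc1` is a pyridine ring that holds C2, C8, C6 and C4 beside the unlabelled nitrogen and carbon. In it C2 bears the dimethylamino group, C8 bears the pyridine ring of the alkyne, and C6 and C4 each bear hydrogen. N1 and N9 leave as `N#N`, with a triple bond between them.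

In this class two molecules meet at the saddle point; level, geometries and harmonic frequencies: B3LYP-D3(BJ)/def2-SVP, gas phase; both barriers count from the separated molecules. No vibration is ever at rest; what all of them keep at absolute zero is the zero-point energy, and its change enters the barrier. +1.1 kcal/mol: that is the correction of this step, whose barrier is 15.5 kcal/mol in electronic energy and 16.6 kcal/mol with zero-point energy. Four in five of 296 counted steps of the class show a correction from +0.5 kcal/mol to +1.1 kcal/mol, median +0.8 kcal/mol; this step's correction lies at the upper end of that range. To estimate a further step of this class, add 0.8 kcal/mol to its electronic barrier and expect to be within 0.3 kcal/mol, as for at least four in five counted steps. The rule's answer for this step is 16.3 kcal/mol, the calculated barrier 16.6 kcal/mol; they part by 0.3 kcal/mol: inside the margin. With the geometries unchanged, a better level, ωB97M-V/def2-TZVP, gives this step an electronic barrier of 24.8 kcal/mol.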